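`CC(=O)[C:8]#[N+:2][O-:7].CO[C@H](C)[CH:1]=[O:3]`

The bonds to make and to break lie among C8, N2, O7, C1 and O3 in this reaction: `CC(=O)[C:8]#[N+:2][O-:7].CO[C@H](C)[CH:1]=[O:3]>>CO[C@H](C)[C@H:1]1[O:7][N:2]=[C:8](C(C)=O)[O:3]1`. As drawn, from left to right, this step is a 1,3-dipolar cycloaddition of a nitrile oxide to a carbonyl group.

The left-hand molecule is a nitrile oxide with a three-atom chain: O7 sits on N2, and N2 is triple-bonded to C8. As drawn, N2 carries the formal positive charge and O7 the formal negative charge. C8 bears an acetyl group, whose ketone carbonyl takes no part in the bond changes. The partner is an aldehyde: C1 carries one hydrogen and is double-bonded to O3. The carbon next to C1 is a stereocentre with a methoxy group, a methyl group and a hydrogen on it, and the step leaves all three in place. Two bonds have to be made: C8-O3 forms at one end of the chain, and O7-C1 forms at the other. Each end of the nitrile oxide takes one atom of the carbonyl group: C8 takes its oxygen, O7 its carbon. Two drawn multiple bonds give way: C8-N2 drops to a double bond, and O3-C1 drops to a single bond. N2 and O7 stay joined. What is new in the product is a five-membered ring of C1, O7, N2, C8 and O3, with no formal charges. C1 now bears two oxygens, O3 and O7, along with its hydrogen and the side chain, and it is drawn as a stereocentre. C8 keeps the acetyl group and now bears O3.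

Both barriers are electronic energies in the gas phase, counted from the separated molecules, on geometries from B3LYP-D3(BJ)/def2-SVP. Between B3LYP-D3(BJ)/def2-SVP and B3LYP-D3(BJ)/def2-TZVP this step's barrier moves by +3.6 kcal/mol: from 8.6 kcal/mol to 12.2 kcal/mol. Among the 47 steps of its class computed alike the median move is +2.7 kcal/mol; between +1.5 kcal/mol and +3.6 kcal/mol lie eight of ten: this step lies at the upper edge of that span. A next step of this class computed alike: its barrier at B3LYP-D3(BJ)/def2-SVP plus the class's median, give or take 1.2 kcal/mol, is what to expect at B3LYP-D3(BJ)/def2-TZVP: it held in eight of ten or more of these steps. This step's own sum, 11.3 kcal/mol, misses its barrier at B3LYP-D3(BJ)/def2-TZVP by 0.9 kcal/mol: within the allowance; with nothing added the two barriers lie 3.6 kcal/mol apart; this step is itself among the 47 steps counted.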